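`CS(=O)(=O)[N:9]=[N+:1]=[N-:8].COC(=O)[CH:7]=[CH2:4]`

Start with what is on the page. The azide `CS(=O)(=O)[N:9]=[N+:1]=[N-:8]` carries a methylsulfonyl group on N9, the nitrogen that ends up bonded to C4. The alkene has a bare methylene end at C4, and its other end, C7, holds the group that varies. In one reaction that group is the methoxycarbonyl group of `C=CC(=O)OC`: `CS(=O)(=O)[N:9]=[N+:1]=[N-:8].COC(=O)[CH:7]=[CH2:4]>>COC(=O)[C@H:7]1[N:8]=[N:1][N:9](S(C)(=O)=O)[CH2:4]1`. In the other it is the methyl group of `C=CC`: `CS(=O)(=O)[N:9]=[N+:1]=[N-:8].C[CH:7]=[CH2:4]>>CS(=O)(=O)[N:9]1[N:1]=[N:8][C@H:7](C)[CH2:4]1`. Two bonds form, N9-C4 and N8-C7, while C4-C7 and N1-N9 each drop to a single bond. The varied group sits directly on a carbon that gains a bond.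

The forecaster reasoned that the sulfonyl group would leave the azide short of electrons. It expected the step to depend mainly on how readily the alkene gives up electrons to the azide. The forecaster thought a methyl group would help that donation. It reasoned that the ester group would pull electrons out of the double bond and weaken the donation. The ester should also give up part of its conjugation with the double bond on the way to the transition state. The forecaster concluded that the methyl member would have the lower barrier and guessed the size of the gap.

For the energies, the level is ωB97M-V/def2-TZVP//B3LYP-D3(BJ)/def2-SVP in the gas phase, the energies are given in electronic energy and a barrier is counted from the separated molecules, unless something else is named. The blind forecast that the methyl member would have the lower barrier does not hold: the barrier in electronic energy above the separated molecules at ωB97M-V/def2-TZVP//B3LYP-D3(BJ)/def2-SVP in the gas phase for the methoxycarbonyl member, 15.6 kcal/mol, is lower than that for the methyl member, 19.4 kcal/mol. On the size of the gap, the blind forecast of 3.0 kcal/mol for the gap by which the methyl member would lie below the other, both barriers taken in electronic energy above the separated molecules at ωB97M-V/def2-TZVP//B3LYP-D3(BJ)/def2-SVP in the gas phase, came out 6.8 kcal/mol too large. In the calculation, the barrier in electronic energy above the separated molecules at ωB97M-V/def2-TZVP//B3LYP-D3(BJ)/def2-SVP in the gas phase of the methoxycarbonyl member lies 3.8 kcal/mol below that of the methyl member.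

Next come the two transition states. At each, the reacting atoms form a ring of five atoms. Charges are IAO charges and bond orders are Wiberg bond orders in the IAO basis, at B3LYP-D3(BJ)/def2-SVP. The varied group stands on C7. Start with N8-C7 and the nitrogen N8: the two members are about the same in the share of its change in bond order that N8-C7 has made and the charge on N8, all at the transition state. The other new bond, at the methylene end, is N9-C4. The share of its change in bond order that N9-C4 has made at the transition state of the methoxycarbonyl member, 42%, is larger than that at the transition state of the methyl member, 33%. On the position along the path, the transition state is early in both members. With the ring closed and the step over, the reaction energy in electronic energy between the separate, relaxed molecules of the two sides at ωB97M-V/def2-TZVP//B3LYP-D3(BJ)/def2-SVP in the gas phase for the methoxycarbonyl member, -26.6 kcal/mol, is higher than that for the methyl member, -31.4 kcal/mol.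

Back at the transition state, the reacting atoms carry charges worth comparing. On N9, the charge on N9 at the transition state of the methyl member, -0.46 e, is more negative than that at the transition state of the methoxycarbonyl member, -0.41 e. On the carbon that bears the varied group, the charge on C7 at the transition state of the methoxycarbonyl member, -0.22 e, is more negative than that at the transition state of the methyl member, -0.11 e. At the methylene end, the charge on C4 at the transition state of the methoxycarbonyl member, -0.20 e, is more positive than that at the transition state of the methyl member, -0.24 e. Does the charge on C4 go along with the barrier here?

In this pair the lower barrier in electronic energy above the separated molecules at ωB97M-V/def2-TZVP//B3LYP-D3(BJ)/def2-SVP in the gas phase goes with the less negative charge on C4 at the transition state.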